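`CC(C)/[CH:3]=[S+:5]/[O-:6].c1coc([C:4]#[CH:1])n1>>CC(C)[C@H:3]1[S:5][O:6][C:4](c2ncco2)=[CH:1]1`

`CC(C)/[CH:3]=[S+:5]/[O-:6].FC(F)(F)[C:4]#[CH:1]>>CC(C)[C@H:3]1[S:5][O:6][C:4](C(F)(F)F)=[CH:1]1`

The two reactions shown share their class: either one, taken from left to right as drawn, is a 1,3-dipolar cycloaddition of a sulfine (a thiocarbonyl oxide) to an alkyne.

The single change between the two reactions is the group on C4: an oxazol-2-yl ring in the oxazol-2-yl member, a trifluoromethyl group in the trifluoromethyl member. The left-hand side of each reaction holds two molecules. One of them, common to both members, is the sulfine, in which C3 carries an isopropyl group and a double bond to S5, and S5, with a formal positive charge, is bonded to O6, with a formal negative charge. The other is a terminal alkyne, with a triple bond between C1, which carries hydrogen, and C4, which carries the changed group. The right-hand side of each reaction holds one molecule, with a ring of five atoms: C3, S5, O6, C4 and C1. Two bonds form, C3-C1 and O6-C4. C3-S5 drops to a single bond, C1-C4 drops from a triple to a double bond, and the formal charges on S5 and O6 are gone. On the left-hand side the changed group stands on the alkyne carbon C4; on the right-hand side it stands on the ring carbon C4, bonded to O6 and C1. On both sides it sits directly on an atom whose bonds change.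

Only the medium changes; the reaction energies stay electronic and at B3LYP-D3(BJ)/def2-SVP; one definition serves both members: right-hand side less left-hand side, taken between the separate, relaxed molecules of the two sides; a difference of 1.0 kcal/mol or less is too close to call; above that, the lower reaction energy is the more negative or less positive one; in the solvent model no structure is relaxed again: reactants and products stand as optimised in the gas phase. In the gas phase, -68.1 kcal/mol is computed as the reaction energy of the oxazol-2-yl member, -70.5 kcal/mol as that of the trifluoromethyl member; the difference comes to 2.4 kcal/mol, and the lower value belongs to the trifluoromethyl member. The reaction energies in a conductor-like polarizable continuum model of acetonitrile are -62.9 kcal/mol (the oxazol-2-yl member) and -65.9 kcal/mol (the trifluoromethyl member): a difference of 3.0 kcal/mol, and the trifluoromethyl member lies lower. Run the trifluoromethyl member's reaction forwards and the oxazol-2-yl member's backwards, on paper: the energy of that exchange is the trifluoromethyl member's reaction energy less the oxazol-2-yl member's. On going from the gas phase to the conductor-like model of acetonitrile the reaction energy of the oxazol-2-yl member shifts by +5.2 kcal/mol, the one of the trifluoromethyl member by +4.6 kcal/mol; the difference reads -2.4 kcal/mol in the gas phase and -3.0 kcal/mol in the conductor-like model of acetonitrile and so changes by 0.6 kcal/mol. For this class the count runs over 566 pairs, which draw on 461 reactions: by size, reaction energies shift by 4.7 kcal/mol in the median and differences change by 0.5 kcal/mol; eight in ten differences change by no more than 1.0 kcal/mol; of 435 pairs with a lower member in the gas phase, that member is still the lower in the conductor-like model of acetonitrile in 411, the other one in 1, and the call is too close in 23; that count includes this pair. For a pair of the class that was not counted, estimate the difference in the conductor-like model of acetonitrile by the one in the gas phase; eight times out of ten the two lie within 1.0 kcal/mol; in 411 of the 435 ranked pairs the lower member stays the same; for a single reaction energy the median shift is 4.7 kcal/mol, two times the difference's 0.5 kcal/mol or more; what is measured is the change of medium, not the error of the continuum model. Carried over unchanged, this pair's difference would be off by 0.6 kcal/mol, within the 1.0 kcal/mol allowed; the ranking is the same both times: the trifluoromethyl member lies lower in the gas phase and in the conductor-like model of acetonitrile.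

How often such an estimate holds was counted on some computed cases of the class; for further cases it may hold less often.

The def2-SVP basis is too small for the bonds of oxidised sulfur. With the geometries unchanged, a better level, ωB97M-V/def2-TZVP, gives gas-phase reaction energies of -55.7 kcal/mol for the oxazol-2-yl member and -57.6 kcal/mol for the trifluoromethyl member.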